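`O=C1CC[N+:5](=[CH2:3])[N-:1]1.C1CC1[CH:2]=[CH2:9]>>O=C1CC[N:5]2[CH2:3][CH2:9][C@H:2](C3CC3)[N:1]12`

`O=C1CC[N+:5](=[CH2:3])[N-:1]1.COC[CH:2]=[CH2:9]>>COC[C@@H:2]1[N:1]2C(=O)CC[N:5]2[CH2:3][CH2:9]1`

Taken from left to right as drawn, each of the two reactions is a 1,3-dipolar cycloaddition of an azomethine imine to an alkene.

Both reactions have the same azomethine imine on the left-hand side, `[CH2:3]=[N+:5]1CCC(=O)[N-:1]1`, a five-membered ring with an exocyclic methylene group. In it, N5 carries the formal positive charge and is double-bonded to the methylene carbon C3, while N1 carries the formal negative charge and is bonded to the carbonyl carbon. Its partner is a terminal alkene with the double bond C9-C2, where C9 is the methylene end and C2 bears a substituent: `[CH2:9]=[CH:2]C1CC1` in the cyclopropyl member, `[CH2:9]=[CH:2]COC` in the methoxymethyl member. The right-hand side holds one neutral bicyclic molecule with two fused five-membered rings: `O=C1CC[N:5]2[CH2:3][CH2:9][C@H:2](C3CC3)[N:1]12` in the cyclopropyl member, `COC[C@H:2]1[CH2:9][CH2:3][N:5]2CCC(=O)[N:1]12` in the methoxymethyl member. In both reactions, C3-C9 forms and N1-C2 forms, which closes a new ring of N1, N5, C3, C9 and C2. C3-N5 drops to a single bond, C9-C2 drops to a single bond, and both formal charges are gone. The one changed group stands on C2 on both sides, an atom whose bonds change: a cyclopropyl ring joined directly in the cyclopropyl member, and a methoxymethyl group joined through its methylene carbon in the methoxymethyl member.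

The four reaction energies are computed at B3LYP-D3(BJ)/def2-SVP for the gas phase; a difference of 1.0 kcal/mol or less is too close to call; above that, the lower reaction energy is the more negative or less positive one; reactants and products keep the structures optimised at B3LYP-D3(BJ)/def2-SVP, where their harmonic frequencies are computed as well; both reaction energies are defined alike: the difference between the separate, relaxed molecules of the two sides, with the left-hand side subtracted; in the zero-point-corrected energy each molecule's electronic energy is raised by the zero-point energy of its harmonic vibrations. In electronic energy the reaction energy of the cyclopropyl member is -45.5 kcal/mol and that of the methoxymethyl member -47.5 kcal/mol; the difference comes to 2.0 kcal/mol, and the lower value belongs to the methoxymethyl member. The cyclopropyl member's reaction energy in the zero-point-corrected energy amounts to -40.5 kcal/mol, the methoxymethyl member's to -42.1 kcal/mol; the two differ by 1.6 kcal/mol, with the methoxymethyl member the lower. The difference, the methoxymethyl member's reaction energy less the cyclopropyl member's, is itself a reaction energy: that of a formal exchange, the methoxymethyl member's reaction run forwards and the cyclopropyl member's run backwards. From electronic energy to the zero-point-corrected energy, +5.0 kcal/mol is the shift of the cyclopropyl member's reaction energy and +5.4 kcal/mol that of the methoxymethyl member's: the difference goes from -2.0 kcal/mol to -1.6 kcal/mol, a change of 0.4 kcal/mol. For this class the count runs over 288 pairs, which draw on 303 reactions: a reaction energy shifts by 4.9 kcal/mol in the median, a difference by 0.2 kcal/mol (sizes only); eight in ten differences change by 0.5 kcal/mol at most; for the 200 pairs that can be ranked in electronic energy, the ranking in the zero-point-corrected energy is the same in 184, reversed in none and too close to call in 16; the pairs counted for the class include this pair. On a further pair from this class, take the difference in the zero-point-corrected energy to be its value in electronic energy: within 0.5 kcal/mol of that value eight times out of ten; the ranking is kept in 184 of 200 ranked pairs; single reaction energies are shifted at least twice as much, 4.9 kcal/mol against 0.2 kcal/mol in the median; agreement between the two settings is counted; the accuracy of the harmonic treatment is a separate matter. Held against that rule, this pair's difference changes by 0.4 kcal/mol, within the rule's 0.5 kcal/mol; and the methoxymethyl member keeps the lower reaction energy from electronic energy to the zero-point-corrected energy.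

How often such an estimate holds was counted on some computed cases of the class; for further cases it may hold less often.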